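Look at what stands on the reacting atoms in `O=[C:5]=[CH:3]Br.C1CO[CH:4]=[CH:9]C1>>O=[C:5]1[C@H:3](Br)[C@@H:4]2OCCC[C@H:9]12`. The left-hand partner, `O=[C:5]=[CH:3]Br`, is a bromoketene: C5 carries a doubly bonded oxygen and a double bond to C3, and C3 carries one bromine and one hydrogen. The other partner, `[CH:9]1=[CH:4]OCCC1`, is a dihydropyran, a six-membered ring with one oxygen and one carbon-carbon double bond. C4 is the alkene carbon bonded directly to the ring oxygen, and it also carries one hydrogen. C9 is its alkene neighbour, with one hydrogen and a methylene group of the ring on it. Three methylene groups complete the ring between C9 and the ring oxygen.

Neither double bond is symmetrical, so the two can be joined in two ways, and the drawn product shows which: the ketone carbon C5 ends up on C9, and the bromine-bearing C3 ends up on C4. The product is `O=[C:5]1[C@H:9]2CCCO[C@H:4]2[C@H:3]1Br`, and every atom of both partners ends up in it. It holds a four-membered all-carbon ketone ring that shares one carbon-carbon bond with the six-membered ring. C5 starts with two double bonds, one to oxygen and one to C3, and keeps the one to oxygen. In the product C3, C4 and C9 each carry four single bonds, and the drawing fixes the configuration at all three. The bromine stays on C3 and the ring oxygen stays on C4. What the drawing leaves open is the height of the barrier for this one step.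

Each number in a solvent rests on single points at the gas-phase geometries, in electronic energy at B3LYP-D3(BJ)/def2-SVP, and is set against the gas phase; the barrier is counted from the complex of the two partners; up to 0.5 kcal/mol counts as about the same. The calculation finds a barrier of 9.2 kcal/mol in the gas phase. In the conductor-like model acetonitrile lowers the barrier by 7.0 kcal/mol and toluene lowers it by 3.6 kcal/mol. In SMD acetonitrile lowers the barrier by 7.4 kcal/mol and toluene lowers it by 3.4 kcal/mol. The conductor-like model and SMD lie within 0.5 kcal/mol of each other in the barrier, for each solvent. Charges are IAO charges. As drawn, C3 is the ketene carbon bearing bromine, C5 the ketene carbon bearing oxygen, C4 the ring carbon on the ring oxygen and C9 its alkene neighbour; C3-C4 forms, C5-C9 forms, C3-C5 drops to a single bond and C9-C4 drops to a single bond. Signs aside, the labelled atoms bear about as much charge at the transition state as at the reactant end of the path. In every 100 steps computed alike whose labelled atoms bear about as much charge, signs aside, at the transition state, acetonitrile in the conductor-like model lowers the barrier in 48, raises it in 17 and leaves it about the same in 35: this step belongs to the 48 with the lower barrier; in SMD acetonitrile lowers this step's barrier.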